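Tert-butyl member: `CC(C)(C)[S@:6]([CH2:8][CH:5]=[CH2:3])=[O:9]>>CC(C)(C)[S:6][O:9][CH2:3][CH:5]=[CH2:8]`. Ethyl member: `CC[S@@:6]([CH2:8][CH:5]=[CH2:3])=[O:9]>>CC[S:6][O:9][CH2:3][CH:5]=[CH2:8]`.

Taken from left to right as drawn, each of the two reactions is a [2,3]-sigmatropic rearrangement of an allylic sulfoxide or selenoxide (the Mislow-Evans type).

One change separates the two: the group on S6 is tert-butyl in the tert-butyl member and ethyl in the ethyl member. Each left-hand side is an allylic sulfoxide, with S6 double-bonded to O9 and joined to the allyl chain at C8, the chain's double bond lying between C3 and C5. Each right-hand side is an open-chain isomer in which sulfur and the allyl chain are linked through O9, with the chain now attached at C3. In both members the right-hand side has a new bond, C3-O9, and has lost C8-S6. S6-O9 drops to a single bond, C3-C5 drops to a single bond, and C5-C8 rises to a double bond. The changed group sits on S6 on each side, directly on an atom whose bonds change: on the left S6 holds it beside C8 and O9, on the right beside O9 alone.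

The four reaction energies are electronic energies, computed for the gas phase; structures are not part of the comparison: reactants and products are those optimised at B3LYP-D3(BJ)/def2-SVP for both levels; both reaction energies are defined alike: the difference between the reactant and the product, each at its lowest located minimum, with the left-hand side subtracted; lower means further towards the negative; at 1.0 kcal/mol or less apart, two reaction energies are too close to call.

The reaction energies at M06-2X/def2-TZVP are -1.5 kcal/mol (the tert-butyl member) and -0.4 kcal/mol (the ethyl member): a difference of 1.1 kcal/mol, and the tert-butyl member lies lower.

At ωB97M-V/def2-TZVP, 0.5 kcal/mol is computed as the reaction energy of the tert-butyl member, 1.6 kcal/mol as that of the ethyl member: the tert-butyl member is lower in reaction energy by 1.1 kcal/mol.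

Run the ethyl member's reaction forwards and the tert-butyl member's backwards, on paper: the energy of that exchange is the ethyl member's reaction energy less the tert-butyl member's.

The tert-butyl member's reaction energy shifts by +2.0 kcal/mol between M06-2X/def2-TZVP and ωB97M-V/def2-TZVP; the ethyl member's shifts by +2.0 kcal/mol: the difference stays at +1.1 kcal/mol, the same to the tenth.

The count for this class covers 155 pairs built from 130 reactions: 0.3 kcal/mol is the median size of a difference's change, 1.7 kcal/mol that of a reaction energy's shift; in eight pairs out of ten the change is 0.5 kcal/mol or less; a lower member can be named at M06-2X/def2-TZVP in 96 pairs: at ωB97M-V/def2-TZVP the same member is lower in 83, the other in none, and the call is too close in 13; this pair is one of the pairs counted for the class.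

If a pair is a new one of this class, no correction is applied: the difference at M06-2X/def2-TZVP is taken over at ωB97M-V/def2-TZVP, and eight times out of ten that misses by 0.5 kcal/mol or less; the ranking is kept in 83 of 96 ranked pairs; one reaction energy alone shifts by 1.7 kcal/mol in the median, at least double the 0.3 kcal/mol of a difference; the counts compare one setting with the other and give no verdict on either level.

The rule holds exactly here: the difference is the same to the tenth at both settings; the tert-butyl member stays the lower member, at M06-2X/def2-TZVP and at ωB97M-V/def2-TZVP.

How often such an estimate holds was counted on some computed cases of the class; for further cases it may hold less often.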